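Two bonds have to be made in `COC[N:8]=[N+:9]=[N-:2].CC(=O)c1ccc([C:6]#[CH:5])cc1>>COC[n:8]1[n:9][n:2][cH:5][c:6]1-c1ccc(C(C)=O)cc1`: N8-C6 and N2-C5. Nothing has to be broken outright as drawn. N8, N9 and N2 stay linked as a chain and C6 stays bonded to C5, yet N8-N9, N9-N2 and C6-C5 each go down in computed bond order from one end of the path to the other. Reading the two sides, N8 carries the methoxymethyl group, C6 carries the benzene ring with its acetyl group, and C5 carries a hydrogen. In the product, N8, N9, N2, C5 and C6 make up a five-membered ring, with the two substituted atoms N8 and C6 next to each other. The step drawn here, read from left to right, is a 1,3-dipolar cycloaddition of an azide to an alkyne.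

The saddle point and the minima on both sides were optimised at B3LYP-D3(BJ)/def2-SVP, and at that saddle point the reacting atoms form a ring of five atoms. Every other level in this discussion is a single point on those geometries. How high is the barrier at the level of the optimisation? What do the two single points give for the same saddle point, the first at B3LYP-D3(BJ)/6-31G(d) and the second at M06-2X/6-31G(d)? And how large is the difference between each of them and the geometry's own level?

The setting, unless another is named: electronic energy, B3LYP-D3(BJ)/def2-SVP, the gas phase, with a barrier measured from the separated molecules. The level of the optimisation places the step at a barrier that comes to 11.8 kcal/mol above the separated molecules, in electronic energy at B3LYP-D3(BJ)/def2-SVP in the gas phase. The first single point, on the same saddle point and minima, returns a barrier that comes to 10.5 kcal/mol above the separated molecules, in electronic energy at B3LYP-D3(BJ)/6-31G(d)//B3LYP-D3(BJ)/def2-SVP in the gas phase. The second single point, which shares its basis set with the first and has another functional, returns a barrier that comes to 15.4 kcal/mol above the separated molecules, in electronic energy at M06-2X/6-31G(d)//B3LYP-D3(BJ)/def2-SVP in the gas phase.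

The same levels also speak to the other end of the path: what energy separates the product from the two reactants? The level of the optimisation assigns the step a reaction energy that comes to -75.7 kcal/mol between the separate, relaxed molecules of the two sides, in electronic energy at B3LYP-D3(BJ)/def2-SVP in the gas phase. The first single point assigns it a reaction energy that comes to -76.8 kcal/mol between the separate, relaxed molecules of the two sides, in electronic energy at B3LYP-D3(BJ)/6-31G(d)//B3LYP-D3(BJ)/def2-SVP in the gas phase. The second single point assigns it a reaction energy that comes to -80.5 kcal/mol between the separate, relaxed molecules of the two sides, in electronic energy at M06-2X/6-31G(d)//B3LYP-D3(BJ)/def2-SVP in the gas phase.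

What remains is the size of each change of level at the saddle point, taken in the same sequence. For the first single point, in electronic energy in the gas phase, the change from B3LYP-D3(BJ)/def2-SVP to B3LYP-D3(BJ)/6-31G(d)//B3LYP-D3(BJ)/def2-SVP lowers the barrier, counted from the separated molecules, by 1.3 kcal/mol. For the second single point, in electronic energy in the gas phase, the change from B3LYP-D3(BJ)/def2-SVP to M06-2X/6-31G(d)//B3LYP-D3(BJ)/def2-SVP raises the barrier, counted from the separated molecules, by 3.6 kcal/mol. Outside that comparison, ωB97M-V/def2-TZVP, which benchmarks usually find more accurate, gives this step a barrier of 17.6 kcal/mol and a reaction energy of -74.7 kcal/mol on the same geometries.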